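My mind goes where the forecaster's went first, to this drawing: `c1coc(/[C:9](=[CH:7]\CCC[CH:6]=[CH2:1])[CH:8]=[CH2:5])c1>>c1coc([C:9]2=[CH:8][CH2:5][CH2:1][C@H:6]3CCC[C@@H:7]32)c1`. The forecaster thought of a four-carbon diene closing onto an alkene on its own tether. As drawn, from left to right, this step is an intramolecular Diels-Alder reaction.

I read the atoms before anything else. C5, C8, C9 and C7 form the conjugated four-carbon unit. C9 bears the furyl group, and that group stays on C9. C1 and C6 are the terminal alkene. Three methylene carbons link C6 to C7. Two bonds form: C7-C6 and C5-C1. C9-C8 rises to a double bond. C7-C9, C8-C5 and C6-C1 drop to single bonds. The product is `[CH:8]1=[C:9](c2ccco2)[C@H:7]2CCC[C@@H:6]2[CH2:1][CH2:5]1`. I count a six-membered ring fused to a five-membered ring in it. The two rings meet at C7-C6, and on this path the ring fusion is trans at the saddle point.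

Now I write down the forecast, step by step, before I touch any number. The forecaster noted an alkene with no activating group. It judged the diene to be only modestly activated by the furyl ring on its internal carbon. It expected weak electronic matching and an essentially unpolarized thermal cycloaddition. It thought the entropy advantage of the intramolecular link would soften the barrier. It thought bending a short tether would stiffen the barrier. It expected lost conjugation between the furyl ring and the diene to stiffen it further, but that premise is mistaken: the furyl ring stays conjugated, with the new C9-C8 double bond in the product. The forecaster concluded with one figure for the barrier in free energy.

Then the forecaster turned to the geometry. It reasoned that C7-C6 would be the more advanced bond. It expected bonding at C7 to leave an allylic fragment with charge and spin partly on C9. It expected the furyl group to stabilize that fragment. It thought the tether would force C7 and C6 into proximity. The forecaster expected C5-C1 to lag. It guessed a separate length for each forming bond, shorter for C7-C6 than for C5-C1. It pictured a concerted, moderately asynchronous path with the pi bonds only partly converted. It concluded that the transition state would be central.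

I take the questions one at a time now, and the height of the climb comes first. I fix the convention: energies are given in free energy (low modes after Grimme, 1 atm) at ωB97M-V/def2-TZVP//B3LYP-D3(BJ)/def2-SVP in the gas phase and a barrier is counted from the reactant at its lowest located minimum, unless something else is named. For this step the calculation gives a barrier that comes to 28.7 kcal/mol in free energy (low modes after Grimme, 1 atm) above the reactant at its lowest located minimum at ωB97M-V/def2-TZVP//B3LYP-D3(BJ)/def2-SVP in the gas phase. The blind forecast of 29.0 kcal/mol for the barrier in free energy (low modes after Grimme, 1 atm) above the reactant at its lowest located minimum at ωB97M-V/def2-TZVP//B3LYP-D3(BJ)/def2-SVP in the gas phase lies 0.3 kcal/mol over the calculated value and counts as a hit.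

I stay with energy for one more line. Between the two ends of the step I note a reaction energy of -32.4 kcal/mol in free energy (low modes after Grimme, 1 atm) between the reactant and the product, each at its lowest located minimum at ωB97M-V/def2-TZVP//B3LYP-D3(BJ)/def2-SVP in the gas phase.

Next I go to the saddle point itself. The optimised structure carries a single imaginary frequency of 477i cm-1. The path runs in one stage. I want to see how the motion divides over the new bonds. Of the stretching of the two forming bonds in the imaginary mode, C7-C6 makes up 44%.

Now the geometry, one bond at a time. I start at the tether end, where the structure has C7-C6 at 2.19 Å at the transition state. The forecast of 2.15 Å for C7-C6 is 0.04 Å shorter than the calculated value and counts as a hit. I move to the other end of the diene, where I find C5-C1 at 2.31 Å. The forecast of 2.30 Å for C5-C1 is 0.01 Å shorter than the calculated value and counts as a hit. I need a yardstick for those distances, so I go to the finished ring, which has C7-C6 at 1.54 Å at the product end of the path and C5-C1 at 1.54 Å.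

Lengths give me the distances. For the position along the path I want the electrons. Bond orders are Wiberg bond orders in the IAO basis and charges are IAO charges, at B3LYP-D3(BJ)/def2-SVP. The saddle point has C7-C6 with a bond order of 0.36 at the transition state and C5-C1 with a bond order of 0.34. I check the old framework in the same structure, where I see C7-C9 with a bond order of 1.41, C8-C5 with a bond order of 1.56 and C6-C1 with a bond order of 1.53. The central link of the diene shows C9-C8 with a bond order of 1.30. I put the forming bonds on a scale from reactant to product. C7-C6 has made 36% of its change in bond order, and C5-C1 has made 34% of its change in bond order. The two forming bonds have made 35% of their change in bond order on average. The blind forecast that the transition state would be central does not hold: this is an early transition state.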